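The bonds at stake are those of `C[C:5](C#N)=[N+:8]=[N-:4].CCS(=O)(=O)[C:6]#[N:9]>>CCS(=O)(=O)[C:6]1=[N:9][N:4]=[N:8][C@@:5]1(C)C#N`. C5-C6 and N4-N9 have to be made, and each is a new bond between the two molecules. C5-N8 drops to a single bond. C6-N9 is drawn triple on the left and double on the right. The product carries a ring of five atoms: C6, N9, N4, N8 and C5.

As drawn, from left to right, this step is a 1,3-dipolar cycloaddition of a diazo compound to a cyano group.

What has to be known before anyone quotes a barrier for this step? There is one saddle point, yet one figure for it says nothing until two questions are settled. Which kind of energy is meant? And from which starting point is it counted? Each figure below has to carry both answers with it.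

One convention has to be fixed at the outset: what follows is electronic energy at ωB97M-V/def2-TZVP on geometries from B3LYP-D3(BJ)/def2-SVP in the gas phase, with each barrier counted from the separated molecules, wherever nothing else is named. On that footing, the calculation has an 11.5 kcal/mol barrier at ωB97M-V/def2-TZVP//B3LYP-D3(BJ)/def2-SVP in the gas phase, in electronic energy, above the separated molecules.

What happens to that figure once the zero-point energy is counted? The step then faces a 12.4 kcal/mol barrier at ωB97M-V/def2-TZVP//B3LYP-D3(BJ)/def2-SVP in the gas phase, in electronic energy with zero-point energy, above the separated molecules.

And the enthalpy? The enthalpy of activation is the enthalpy of the transition state minus the enthalpy of the starting point, each being the electronic energy plus the zero-point energy, the thermal energy and the pressure-volume term. For this step the computed value is an 11.8 kcal/mol barrier at ωB97M-V/def2-TZVP//B3LYP-D3(BJ)/def2-SVP in the gas phase, in enthalpy, above the separated molecules.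

Free energy comes next, and here the step faces a 26.0 kcal/mol barrier at ωB97M-V/def2-TZVP//B3LYP-D3(BJ)/def2-SVP in the gas phase, in free energy (harmonic, 1 atm), above the separated molecules. The low modes are a separate choice, and with it the calculation has a 26.6 kcal/mol barrier at ωB97M-V/def2-TZVP//B3LYP-D3(BJ)/def2-SVP in the gas phase, in free energy (low modes after Grimme, 1 atm), above the separated molecules.

Does the standard state matter as well? Changing it, the step shows a 24.1 kcal/mol barrier at ωB97M-V/def2-TZVP//B3LYP-D3(BJ)/def2-SVP in the gas phase, in free energy (harmonic, 1 M), above the separated molecules. Beside it stands a 24.7 kcal/mol barrier at ωB97M-V/def2-TZVP//B3LYP-D3(BJ)/def2-SVP in the gas phase, in free energy (low modes after Grimme, 1 M), above the separated molecules.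

So far every figure has started from molecules infinitely apart. What if the two partners are allowed to settle into their complex beforehand? The calculation then reports a 16.7 kcal/mol barrier at ωB97M-V/def2-TZVP//B3LYP-D3(BJ)/def2-SVP in the gas phase, in electronic energy, above the complex of the two partners. The free energy has its own entry, a 19.5 kcal/mol barrier at ωB97M-V/def2-TZVP//B3LYP-D3(BJ)/def2-SVP in the gas phase, in free energy (harmonic, 1 M), above the complex of the two partners.

How far apart do the two starting points lie? The sceptic wants that gap stated on its own.

Counted from the complex of the two partners the barrier in electronic energy at B3LYP-D3(BJ)/def2-SVP in the gas phase is 8.9 kcal/mol higher than counted from the separated molecules. One caution: in a basis of this size each partner borrows the other's basis functions once the two are close, which lowers the complex and the transition state by a few kcal/mol against the separated molecules (basis-set superposition).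

One thing remains to ask: where does the step lead?

The step has a reaction energy of -4.8 kcal/mol at B3LYP-D3(BJ)/def2-SVP in the gas phase, in electronic energy, between the minima at the two ends of the path.

The step shows a reaction energy of -10.6 kcal/mol at ωB97M-V/def2-TZVP//B3LYP-D3(BJ)/def2-SVP in the gas phase, in electronic energy, between the minima at the two ends of the path.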